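`c1ccc([N+:6](=[CH2:4])[O-:5])cc1.CS[C:3]#[CH:9]>>CS[C:3]1=[CH:9][CH2:4][N:6](c2ccccc2)[O:5]1`

`c1ccc([N+:6](=[CH2:4])[O-:5])cc1.CC[C:3]#[CH:9]>>CC[C:3]1=[CH:9][CH2:4][N:6](c2ccccc2)[O:5]1`

Each of the two reactions drawn here, read from left to right, is a 1,3-dipolar cycloaddition of a nitrone to an alkyne.

Both the methylthio member and the ethyl member start from the same nitrone, `[CH2:4]=[N+:6]([O-:5])c1ccccc1`: C4 is a methylene carbon double-bonded to N6, which carries the formal positive charge and a phenyl group, and O5, bonded to N6, carries the formal negative charge. Each nitrone meets a terminal alkyne, whose triple bond C9-C3 joins a hydrogen-bearing C9 to a substituted C3. The bond changes are common to the two reactions. Two bonds form, C4-C9 and O5-C3, and no bond breaks as drawn. C4-N6 drops to a single bond, and C9-C3 becomes a double bond. C3, C9, C4, N6 and O5 close a five-membered ring, with the phenyl group still on N6. The one group that is changed sits on C3, an atom that receives a new bond: the methylthio member has a methylthio group there, joined through sulfur, as in `[CH:9]#[C:3]SC`, and the ethyl member has an ethyl group, joined through its methylene carbon, as in `[CH:9]#[C:3]CC`. The products, `CS[C:3]1=[CH:9][CH2:4][N:6](c2ccccc2)[O:5]1` and `CC[C:3]1=[CH:9][CH2:4][N:6](c2ccccc2)[O:5]1`, carry that group on the ring carbon C3, next to O5.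

Both kinds of energy are asked on one set of geometries, optimised at B3LYP-D3(BJ)/def2-SVP, with the harmonic frequencies from there; every barrier below is computed at B3LYP-D3(BJ)/def2-SVP in the gas phase; gaps of 1.0 kcal/mol or less are left uncalled; either member's barrier starts from the separated molecules; the free energies are for 298.15 K, each molecule taken as an ideal gas at 1 atm; two freely moving molecules have become one body at the saddle point, which trades translation and rotation for vibration, and the free energy counts this trade where the electronic energy does not.

In electronic energy the barrier is 2.7 kcal/mol for the methylthio member and 4.8 kcal/mol for the ethyl member: the two lie 2.1 kcal/mol apart, and the methylthio member has the lower barrier.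

In free energy one finds a barrier of 15.8 kcal/mol for the methylthio member and of 17.8 kcal/mol for the ethyl member; between the two lies a gap of 2.0 kcal/mol, the methylthio member being the lower.

The change from electronic energy to free energy moves the methylthio member's barrier by +13.1 kcal/mol and the ethyl member's by +13.0 kcal/mol; the gap between the two, counted as the ethyl member's barrier less the methylthio member's, changes from +2.1 kcal/mol to +2.0 kcal/mol, by 0.1 kcal/mol.

Taking the counted pairs of the class together, 264 pairs of 272 reactions, a single barrier moves by a median of 13.4 kcal/mol, the gap of a pair by a median of 0.5 kcal/mol, signs left aside; eight of ten gaps keep within 0.9 kcal/mol; 181 of the pairs have a gap that is called in electronic energy: in free energy the order is kept in 162 of these, turned round in none and too close to call in 19; this pair is one of those counted.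

Should a further pair of this class come up, the gap in free energy is usually found within 0.9 kcal/mol of the gap in electronic energy; against a gap's 0.5 kcal/mol, a barrier's own median move is 13.4 kcal/mol: twice as much or more; the 0.9 kcal/mol comes from the spread of the gaps' moves and holds nothing of the error of the harmonic treatment.

This pair's gap moves by 0.1 kcal/mol, within the 0.9 kcal/mol that eight of ten keep; the pair's order holds: the methylthio member has the lower barrier in electronic energy and in free energy.

How often such an estimate holds was counted on some computed cases of the class; for further cases it may hold less often.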